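In the reaction as drawn, a para-acetylphenyl group sits on the ring carbon next to sulfur, and a methylene group sits next to the ring oxygen: `CC(=O)c1ccc([C@@H:6]2[CH:4]=[CH:9][CH2:3][O:7][S@@:1]2=O)cc1>>CC(=O)c1ccc(/[CH:6]=[CH:4]\[CH:9]=[CH2:3])cc1.O=[S:1]=[O:7]`. As drawn, from left to right, this step is a retro-hetero-Diels-Alder loss of sulfur dioxide from a sultine to a diene.

The sultine `CC(=O)c1ccc([C@@H:6]2[CH:4]=[CH:9][CH2:3][O:7][S@@:1]2=O)cc1` is a six-membered ring, and going round it one meets S1, C6, C4, C9, C3 and O7. Sulfur sits between C6 and O7 and carries one further oxygen outside the ring, joined by a double bond; that oxygen has no label. C6 bears one hydrogen and the aryl group, and the acetyl group stands para to C6 on that aromatic ring. C4 and C9 bear one hydrogen each and share the one carbon-carbon double bond of the ring. C3 bears two hydrogens and is bonded to O7. As drawn, C6 and S1 are both stereocentres.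

Two single bonds of the ring break: C6-S1 and C3-O7. The sulfur atom leaves with both its oxygens, and O7-S1 rises to a double bond. Along the four carbons, C6-C4 rises to a double bond, C9-C3 rises to a double bond, and C4-C9 drops to a single bond. The new diene `[CH2:3]=[CH:9]/[CH:4]=[CH:6]\c1ccc(C(C)=O)cc1` has the aryl group and one hydrogen on C6 at one end and a methylene end at C3 at the other, and the drawn structure places the aryl group and C9 on the same side of the C6-C4 double bond. Sulfur dioxide `O=S=O` is the other product.

Barriers from the reactant at its lowest located minimum, in electronic energy, in the gas phase, on geometries optimised at B3LYP-D3(BJ)/def2-SVP. The transition state computed for this step is the exo one. From B3LYP-D3(BJ)/def2-SVP to B3LYP-D3(BJ)/def2-TZVP this step's barrier goes from 22.3 kcal/mol to 19.4 kcal/mol: by -2.9 kcal/mol. For that change the class's median is -4.6 kcal/mol over 82 steps computed alike; eight of ten lie between -5.3 kcal/mol and -3.2 kcal/mol; this step lies over the upper end of that span. What to allow for on a next step of this class computed alike: 1.4 kcal/mol around the barrier at B3LYP-D3(BJ)/def2-SVP with the class's median added, as in eight of ten or more of these steps. This step's own sum, 17.7 kcal/mol, misses its barrier at B3LYP-D3(BJ)/def2-TZVP by 1.7 kcal/mol: more than the allowance; with nothing added the two barriers lie 2.9 kcal/mol apart; this step is itself among the 82 steps counted. B3LYP-D3(BJ)/def2-TZVP puts this step's barrier too low: on the same geometries ωB97M-V/def2-TZVP gives 31.7 kcal/mol.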